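I start with the drawing: `C[N:5]=[N+:9]=[N-:1].Brc1ccc([C:7]#[CH:2])cc1>>C[n:5]1[n:9][n:1][cH:2][c:7]1-c1ccc(Br)cc1`. The methyl member stands there for all four. On one side I see a chain of three nitrogens, N5, N9 and N1. N9 sits in the middle with a formal plus charge. N1 sits at the end with a formal minus charge. N5 is the atom that carries the group. On the other side I see a terminal alkyne. C2 carries a hydrogen. C7 carries a benzene ring, and that ring has a bromine on the carbon opposite. The alkyne and its ring stay the same in every member.

Now the bonds. As drawn, two bonds form: N5-C7 and N1-C2. No atom leaves. The drawn product has a ring of five atoms: N5, N9, N1, C2 and C7. In that ring N5 and C7 are neighbours. The group on N5 and the benzene ring end up on adjacent ring atoms.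

What varies? Only the group on N5. It sits directly on an atom that takes a new bond. N1, at the other end of the chain, has N9 between itself and N5.

I go through the groups. In the methyl member, N5 carries one carbon with three hydrogens. In `C=CC[N:5]=[N+:9]=[N-:1]`, the allyl member, the carbon on N5 is saturated as well, and a double bond starts at its neighbour. In `C=C[N:5]=[N+:9]=[N-:1]`, the vinyl member, the carbon on N5 is itself one end of a double bond. In `CS(=O)(=O)[N:5]=[N+:9]=[N-:1]`, the methylsulfonyl member, N5 is bonded to sulfur, and that sulfur carries two doubly bound oxygens and a carbon. I sort them now. Methyl and allyl have a saturated carbon on N5. Vinyl has an unsaturated carbon there. Methylsulfonyl has sulfur there.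

Three questions stay open. How high is each barrier? How evenly do the two new bonds grow? Which other quantity moves with the barrier?

Before any energy I fix my terms: here the level is ωB97M-V/def2-TZVP//B3LYP-D3(BJ)/def2-SVP in the gas phase, energies are told in electronic energy and a barrier is measured from the separated molecules, save where something else is named. How high, then? I take the methyl and methylsulfonyl members as one pair: the barrier in electronic energy above the separated molecules at ωB97M-V/def2-TZVP//B3LYP-D3(BJ)/def2-SVP in the gas phase for the methyl member, 19.0 kcal/mol, is lower than that for the methylsulfonyl member, 20.3 kcal/mol. The allyl and vinyl members make the second pair: the barrier in electronic energy above the separated molecules at ωB97M-V/def2-TZVP//B3LYP-D3(BJ)/def2-SVP in the gas phase for the vinyl member, 19.9 kcal/mol, is higher than that for the allyl member, 18.2 kcal/mol. All four span a range of 2.1 kcal/mol between the lowest and the highest value of the barrier in electronic energy above the separated molecules at ωB97M-V/def2-TZVP//B3LYP-D3(BJ)/def2-SVP in the gas phase in the series.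

Next I go to the saddle point itself. I need a yardstick for bonds under way, and I fix it now: by bond order is meant the Wiberg bond order in the IAO basis, at B3LYP-D3(BJ)/def2-SVP. Where on the path does the saddle point sit? The transition state is early in all four members. How evenly do the bonds change there? In rising order of the synchronicity at the transition state: the methylsulfonyl member, 0.77; the vinyl member, 0.86, and the allyl member, 0.91, and the methyl member, 0.91, about the same. I take the methylsulfonyl member apart, bond by bond: N5-C7 has covered 18% of the way to its product bond order at the transition state of the methylsulfonyl member, and N1-C2 has covered 29% of the way to its product bond order. Now the methyl and allyl members: N1-C2 and N5-C7 are about equally far along at the transition state of the methyl member, and at the transition state of the allyl member, N1-C2 and N5-C7 are about equally far along.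

I leave the saddle point and compare the two ends of the path. Side by side, in rising order of the reaction energy in electronic energy between the separate, relaxed molecules of the two sides at ωB97M-V/def2-TZVP//B3LYP-D3(BJ)/def2-SVP in the gas phase: the allyl member, -74.8 kcal/mol, and the methyl member, -74.2 kcal/mol, about the same; the vinyl member, -70.6 kcal/mol; the methylsulfonyl member, -63.4 kcal/mol. Does the reaction energy go along with the barrier here?

Among the four members, in every pair that differs in both, the lower barrier in electronic energy above the separated molecules at ωB97M-V/def2-TZVP//B3LYP-D3(BJ)/def2-SVP in the gas phase goes with the lower reaction energy between the separate, relaxed molecules of the two sides.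

Next I return to the saddle point and to one atom pair, N5-C7. I read an N5-C7 distance of 2.22 Å at the transition state of the allyl member and an N5-C7 distance of 2.24 Å at the transition state of the methyl member. Beside them stand an N5-C7 distance of 2.27 Å at the transition state of the vinyl member and an N5-C7 distance of 2.31 Å at the transition state of the methylsulfonyl member. Does the N5-C7 distance go along with the barrier here?

Among the four members, in every pair that differs in both, the lower barrier in electronic energy above the separated molecules at ωB97M-V/def2-TZVP//B3LYP-D3(BJ)/def2-SVP in the gas phase goes with the shorter N5-C7 distance at the transition state.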